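`O=[C:9]1[CH2:7][CH:8]1O`

Which of the bonds C8-H7, C7-H7, C8-C9 and C7-C9 have to be made or broken in `O=[C:9]1[CH2:7][CH:8]1O>>O=[C:9]=[CH:7][CH2:8]O`? Sorted by what happens to the bonds, this step stands with steps that start from one molecule, from two public data sets, recomputed alike, in which likewise a carbon-hydrogen bond forms, a carbon-carbon bond breaks, a carbon-hydrogen bond breaks and a carbon-carbon single bond becomes a double bond. For the class it counts which bonds change and which of them share an atom, nothing else in the molecule; no member has more than 10 non-hydrogen atoms.

What is the starting molecule? It is a cyclopropanone, a three-membered carbon ring of C7, C8 and C9. C9 is the carbonyl carbon, double-bonded to its oxygen. C7 is the methylene carbon of the ring and carries H7 and one further hydrogen. C8 carries a hydroxyl group and one hydrogen.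

Which bonds change at which atoms? C7-H7 breaks and C8-H7 forms, which places H7 on the carbon with the hydroxyl group. In the same step C8-C9 breaks, and this opens the ring. C7-C9 rises to a double bond.

What is the product? It is an open-chain ketene, with two adjacent double bonds running from C7 through C9 to the oxygen. C9 now has just two neighbours, the oxygen and C7. C7 bears one hydrogen and C8, and C8 bears two hydrogens, one of them the former H7, beside its hydroxyl group.

What do the reacting atoms form on the path between these two structures? At the saddle point they form a ring of four atoms.

On geometries from B3LYP-D3(BJ)/def2-SVP throughout: electronic energies in the gas phase, with barriers from the minimum at the reactant end of the path.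

This step's barrier reads 51.5 kcal/mol at B3LYP/def2-SVP and 51.1 kcal/mol at B3LYP-D3(BJ)/def2-SVP, a move by -0.4 kcal/mol. In its class, 309 steps computed alike, the same change comes to -0.2 kcal/mol in the median and to between -0.6 kcal/mol and +0.3 kcal/mol in eight of ten: this step lies inside that span. A small median move, -0.2 kcal/mol: the allowance is what to mind; for a next step of this class computed alike, add the class's median to its barrier at B3LYP/def2-SVP and allow 0.5 kcal/mol either way for the barrier at B3LYP-D3(BJ)/def2-SVP: eight of ten or more of the counted steps lay inside. This step's own two misses: 0.4 kcal/mol with nothing added, 0.2 kcal/mol with the median added (51.3 kcal/mol against 51.1 kcal/mol); the second is within the allowance. This step is one of the 309 steps counted.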